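The groups on and next to the reacting atoms can be read from the reaction as drawn, `Fc1ccc([C:4]#[N+:5][CH2-:1])cc1.COC(=O)C[C:9]#[CH:6]>>COC(=O)C[C:9]1=[CH:6][C:4](c2ccc(F)cc2)=[N:5][CH2:1]1`. The step drawn here, read from left to right, is a 1,3-dipolar cycloaddition of a nitrile ylide to an alkyne. In the nitrile ylide, `Fc1ccc([C:4]#[N+:5][CH2-:1])cc1`, C4 bears a para-fluorophenyl group and is triply bonded to N5, the atom with the formal positive charge. N5 is also bonded to C1, a methylene end that has two hydrogens and the formal negative charge. In the alkyne, `COC(=O)C[C:9]#[CH:6]`, C6 is the terminal carbon and bears one hydrogen. C9, the other alkyne carbon, bears a methylene group, and this methylene carries the methyl ester group, so the ester group stands one carbon away from C9 and is not attached to it directly. Two bonds form. C4-C6 joins the aryl-bearing carbon of the ylide to the terminal alkyne carbon, and C1-C9 joins the methylene end of the ylide to the substituted alkyne carbon. C6-C9 is a triple bond in the alkyne and a double bond in the product, `COC(=O)C[C:9]1=[CH:6][C:4](c2ccc(F)cc2)=[N:5][CH2:1]1`. What is new in the product is a five-membered ring of C1, N5, C4, C6 and C9, with a carbon-nitrogen double bond between N5 and C4 and no formal charges. C4 now bears the para-fluorophenyl group in that ring, C6 its hydrogen, C9 the ester side chain, and C1 two hydrogens. Gas phase, electronic energies, barriers from the separated molecules; the geometries come from B3LYP-D3(BJ)/def2-SVP. From B3LYP-D3(BJ)/def2-SVP to B3LYP-D3(BJ)/def2-TZVP this step's barrier goes from 4.8 kcal/mol to 6.7 kcal/mol: by +1.9 kcal/mol. The moves of 415 steps computed alike in its class have the median +1.6 kcal/mol; eight of ten are found in the span from +1.3 kcal/mol to +2.2 kcal/mol: this step lies inside that span. What carries over to a next step computed alike is the barrier at B3LYP-D3(BJ)/def2-SVP plus the class's median, with an allowance of 0.6 kcal/mol, as an estimate of the barrier at B3LYP-D3(BJ)/def2-TZVP: it held in eight of ten or more of these steps. With no median added, this step's two barriers, 4.8 kcal/mol and 6.7 kcal/mol, are 1.9 kcal/mol apart; once the median is added the distance is 0.3 kcal/mol (the sum: 6.4 kcal/mol): within the allowance. This step is one of the 415 steps counted.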